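`C1C[C:6](=[O+:5][O-:1])C1.C1COC(C[OH:4])O1`

Which of C6-O4, O1-H4 and O4-H4 have to be made and which broken in `C1C[C:6](=[O+:5][O-:1])C1.C1COC(C[OH:4])O1>>C1C[C:6]([O:5][OH:1])([O:4]CC2OCCO2)C1`?

C6-O4 and O1-H4 have to be made, and O4-H4 has to be broken. The step drawn here, read from left to right, is an addition of the O-H bond of a single water or alcohol molecule across a carbonyl oxide, computed in the gas phase.

The carbonyl oxide on the left is `[O-:1][O+:5]=[C:6]1CCC1`. C6 is a member of a four-membered ring of carbons and carries a double bond to O5. O5 bears the formal positive charge and is bonded to O1, which bears the formal negative charge. The alcohol is `[OH:4]CC1OCCO1`. Its O4 carries H4 and is bonded to a methylene group, and that methylene is attached to the ring carbon lying between the two oxygens of a five-membered ring.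

The right side is one neutral molecule, `[OH:1][O:5][C:6]1([O:4]CC2OCCO2)CCC1`. H4 passes from O4 to O1, giving a hydroperoxide group made of O5, O1 and H4, and neither O5 nor O1 bears a formal charge on this side. C6-O5 drops to a single bond. C6 has four single bonds on this side: two to its ring neighbours, one to O5 and one to O4, the oxygen of the alkoxy group.

By reaction energy is meant the difference between the separate, relaxed molecules of the two sides; all energies are electronic energies in the gas phase; the geometries come from B3LYP-D3(BJ)/def2-SVP and stay the same at both levels. At M06-2X/def2-TZVP this step's reaction energy is -54.1 kcal/mol; at ωB97M-V/def2-TZVP it is -53.2 kcal/mol; that is a shift of +0.9 kcal/mol. In this class, with 124 steps counted, the median shift is +1.6 kcal/mol and eight of ten fall between +0.6 kcal/mol and +2.2 kcal/mol; this step is among those counted and lies inside that span. Given a further step of the class, add 1.6 kcal/mol to the value at M06-2X/def2-TZVP, and the result estimates that step's reaction energy at ωB97M-V/def2-TZVP, give or take 1.0 kcal/mol (how far that span reaches from its median); what the margin covers is the shift's spread among the counted steps, not the error of either level; the margin, 1.0 kcal/mol, is more than half of the median's 1.6 kcal/mol: the rule tells which way the reaction energy shifts rather than by how much. On this step: -54.1 kcal/mol plus 1.6 kcal/mol gives -52.5 kcal/mol, against -53.2 kcal/mol at ωB97M-V/def2-TZVP; the two values lie 0.7 kcal/mol apart, inside the margin; without the median shift the two values lie 0.9 kcal/mol apart.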